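What should I read off this alkyne and this boron compound before I look at any numbers?

Start with the groups on the reacting atoms. The left side holds two molecules. The first is `C[C:7]#[C:4]C`, with one methyl group on C7 and one on C4. The second is `C[B:6](Cl)[Cl:9]`, where boron B6 carries a methyl group and two chlorine atoms, one of them Cl9. The right side holds one molecule, `C/[C:7](=[C:4](\C)[Cl:9])[B:6](C)Cl`.

As drawn, from left to right, this step is a haloboration of an alkyne, boron and the halogen adding to one side over four centres.

Now compare the atoms across the two sides. C7-B6 is a new bond, and C4-Cl9 is a new bond. B6-Cl9 is gone: Cl9 passes from B6 to C4. C7-C4 is drawn triple on the left and double on the right. In the product, C7 bears a methyl group and B6, while C4 bears a methyl group and Cl9. Boron B6 is bonded to C7, its methyl group and the other chlorine atom.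

Each reaction energy is taken between the separate, relaxed molecules of the two sides; both levels are run on one set of geometries, from B3LYP-D3(BJ)/def2-SVP; the energies are electronic, in the gas phase. The reaction energy of this step is -12.6 kcal/mol at B3LYP-D3(BJ)/def2-SVP, -10.1 kcal/mol at B3LYP-D3(BJ)/def2-TZVP: the reaction energy shifts by +2.5 kcal/mol. Among the 62 steps counted for this class, the shift has a median of +3.1 kcal/mol, eight of ten from +2.4 kcal/mol to +4.0 kcal/mol; among those counted, this step lies inside that span. Given a further step of the class, the class's rule gives its reaction energy at B3LYP-D3(BJ)/def2-TZVP as the one at B3LYP-D3(BJ)/def2-SVP plus 3.1 kcal/mol, give or take 0.9 kcal/mol, that span's farthest reach from its median; that margin is on the change of level alone. This step by the rule: -12.6 kcal/mol plus 3.1 kcal/mol comes to -9.5 kcal/mol; the calculation at B3LYP-D3(BJ)/def2-TZVP has -10.1 kcal/mol; the difference, 0.6 kcal/mol, is inside the margin.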